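Two bonds have to be made in `FC(F)[C:8]#[N+:7][S-:6].C[C:4](c1cccnc1)=[CH2:3]>>C[C@@:4]1(c2cccnc2)[C:8](C(F)F)=[N:7][S:6][CH2:3]1`, and no bond breaks outright. C8-C4 is a new bond, joining the carbon of the nitrile sulfide to the substituted alkene carbon. S6-C3 is the other new bond, joining the sulfur end of the chain to the methylene end of the alkene. C8-N7 drops to a double bond and C4-C3 drops to a single bond.

Now the two reactants, the way I read any pair of starting materials. In `FC(F)[C:8]#[N+:7][S-:6]` a difluoromethyl group is attached to C8, C8 is triple-bonded to N7, N7 carries a formal plus charge, and S6 at the end of the chain carries a formal minus charge. The reacting chain is three atoms long: C8, N7, S6. In `[CH2:3]=[C:4](C)c1cccnc1` the double bond runs between C3, a methylene end, and C4, which bears a methyl group and a six-membered ring with one nitrogen atom.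

Three atoms from the chain and two from the alkene make five, so the product `C[C@:4]1(c2cccnc2)[CH2:3][S:6][N:7]=[C:8]1C(F)F` has a five-membered ring, running C4, C8, N7, S6, C3 and back to C4. The product as drawn has no formal charges. S6 has two single bonds, one to N7 and one to C3. C8 keeps its difluoromethyl group. C4 now carries four different groups: the methyl group, the nitrogen-bearing six-membered ring, C8 and C3. It is a stereocentre, drawn here as one hand. The nitrogen-bearing six-membered ring is carried through unchanged. Nothing leaves: every atom of both reactants ends up in the product, with no by-product to remove.

How high is the barrier for this addition?

Energies are electronic, at B3LYP-D3(BJ)/def2-SVP; the barrier is counted from the complex of the two partners; each number in a solvent rests on single points at the gas-phase geometries and is set against the gas phase; 0.5 kcal/mol or less counts as about the same. For this addition the calculation gives a barrier of 12.3 kcal/mol in the gas phase. In acetonitrile the conductor-like model raises the barrier by 0.1 kcal/mol and SMD raises it by 0.5 kcal/mol: both count as about the same as in the gas phase. In toluene the conductor-like model raises the barrier by 0.1 kcal/mol and SMD raises it by 0.5 kcal/mol: both count as about the same as in the gas phase. Between the two solvents in the conductor-like model the barrier differs by 0.0 kcal/mol, which counts as about the same. Charges are IAO charges. The labelled atoms are C8, N7 and S6 of the nitrile sulfide and C4 and C3 of the alkene; C8-C4 and S6-C3 are the new bonds, C8-N7 drops to a double bond and C4-C3 drops to a single bond. The labelled atoms bear 0.12 e more charge, whatever its sign, at the transition state than at the reactant end of the path. In every 100 steps computed alike whose labelled atoms bear over 0.10 e more charge, signs aside, at the transition state, acetonitrile in the conductor-like model lowers the barrier in 64, raises it in 16 and leaves it about the same in 20: this step belongs to the 20 with about the same barrier; in SMD acetonitrile leaves this step's barrier about the same.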